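`C[CH:1]([C:7](=O)ON[CH:5]=[O:4])[NH2:8]`

Six atoms make up the ring in which the bonds change at the saddle point: C1, C7, C5, O4, H8 and N8. In the reactant `C[CH:1]([C:7](=O)ON[CH:5]=[O:4])[NH2:8]` the carbon C1 carries a methyl group, the amino nitrogen N8 with its hydrogen H8, and the ester carbonyl carbon C7. An oxygen and a nitrogen link C7 to the formyl carbon C5, which is double-bonded to O4. The whole step is `C[CH:1]([C:7](=O)ON[CH:5]=[O:4])[NH2:8]>>[H]/[N:8]=[CH:1]\C.O=[C:7]1ON[CH:5]1[OH:4]`. Going round the ring, C1-C7 breaks and C7-C5 forms, so the carbonyl carbon exchanges one carbon neighbour for another. The hydrogen H8 changes its partner as well: N8-H8 breaks and O4-H8 forms. The bond C1-N8 rises to a double bond, which leaves the imine `[H]/N=C\C`. The bond C5-O4 drops to a single bond, and O4 ends as a hydroxyl oxygen. With C7 now joined to C5, the second product `O=C1ONC1O` is a ring of four atoms as drawn.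

The saddle point and the minima on both sides of it were optimised at B3LYP-D3(BJ)/def2-SVP; every other level enters as a single point on these structures. How high is the barrier for a step that breaks two bonds and forms two? How much does that number move when the dispersion term is left out, and how much when the level is changed? As a convention, what follows is electronic energy at B3LYP-D3(BJ)/def2-SVP in the gas phase wherever nothing else is named, with each barrier counted from the minimum at the reactant end of the path.

The shifts come before the barriers themselves. For the dispersion correction, at B3LYP-D3(BJ)/def2-SVP, in electronic energy, the D3(BJ) dispersion term lowers the barrier, counted from the minimum at the reactant end of the path, by 1.3 kcal/mol. For the other level, in electronic energy in the gas phase, the change from B3LYP-D3(BJ)/def2-SVP to M06-2X/def2-TZVP//B3LYP-D3(BJ)/def2-SVP raises the barrier, counted from the minimum at the reactant end of the path, by 5.2 kcal/mol. As for the barriers, keeping the structures of the saddle point and of the minima on both sides as B3LYP-D3(BJ)/def2-SVP gave them, the barrier in electronic energy above the minimum at the reactant end of the path in the gas phase is 60.0 kcal/mol at B3LYP-D3(BJ)/def2-SVP, 61.3 kcal/mol at B3LYP/def2-SVP and 65.1 kcal/mol at M06-2X/def2-TZVP.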